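Start with what holds: no bond forms or breaks in this step, the two forms are drawn alike, and every ring keeps its atoms from start to end. Only one single bond between two aromatic rings turns. Case A, `[c:1]1([c:4](cn(CC)[cH:3]1)[C@@H](n1cncc1)c1ccc(cc1Cl)Cl)-[c:6]1[cH:2]ccc2ccc[cH:8][c:7]12`, carries a pyrrole with an ethyl group on its nitrogen, and that pyrrole is joined to a naphthalene through C6-C1. Case B, `[OH:17][c:18]1c(cc[cH:13][c:9]1-[n:12]1[c:11]2c(cc(C(=O)O)c[cH:15]2)n[c:10]1[CH:14](C)C)OC`, has a benzimidazole whose ring nitrogen is joined to a phenol ring through N12-C9. In each the step is a biaryl-type turn through the plane. Alike in both, each axis has an azole ring at one end, and a fused ring system and a branched carbon flank it. They part at the axis itself, a carbon joined to a carbon in case A and a nitrogen joined to a carbon in case B. In case A the fused ring and the branched carbon sit on opposite partners, while in case B both sit on the benzimidazole and face the phenol ring. OrbMol v2 (a neural network potential) supplied both geometries and energies. Take case A first, with the drawing in hand. Next to the axis of case A, C7 belongs to a fused ring, C2 bears a hydrogen, C4 bears a branched alkyl carbon and C3 bears a hydrogen. Going through the plane brings C7 of case A past C3 and C2 past C4. In the starting form the twist of one ring against the other of case A is about 65°, at the top of the barrier 5°, in the final form about 70°. On the edge where C7 of case A faces C3, the closest contact at the top of the barrier is H8···H3 at 1.72 Å. Numbers mean gas-phase electronic energy, counted from the first minimum. The turn meets a barrier of 12.7 kcal/mol for case A. Each barrier comes from one starting conformer only. The end of case A lies at 0.1 kcal/mol against the start, which counts as level. The potential was built to copy ωB97M-V/def2-TZVPD. Now read the second molecule the same way, edge by edge. Next to the axis of case B, C10 bears a branched alkyl carbon, C11 belongs to a fused ring, C18 bears a hydroxy group and C13 bears a hydrogen. Going through the plane brings C10 of case B past C13 and C11 past C18. The angle between the two ring planes of case B moves from about 75° through 11° at the top of the barrier to about 70°. The torsion C10-N12-C9-C18 of case B is 168° at the top of the barrier. At the top of the barrier, where C10 of case B meets C13, H14···H13 is down to 1.75 Å. Where C11 of case B passes C18, H15···O17 closes to 2.04 Å at the top of the barrier. At the top of the barrier the angle N12-C9-C18 of case B comes to 125°; it is 119° in the starting form and 119° in the final form. In the starting form N12-C9 of case B is 1.42 Å, at the top of the barrier 1.44 Å, in the final form 1.42 Å. With those contacts in view, take the energy. The ring makes a climb of 24.7 kcal/mol to the saddle point for case B. The end minus the start of case B comes to 0.7 kcal/mol, and the two count as level. The barrier of case B is 12.0 kcal/mol higher than that of case A. Read that gap with both drawings on the desk, atom by atom. These molecules differ in more than the groups beside the axis. Case A carries a dichlorophenyl ring and an imidazole on its side chain, and case B carries a carboxylic acid on its benzimidazole and a methoxy group beside its hydroxy group. One transition state was located per molecule, and others may exist.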